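`CC[C:5]#[N+:4][CH2-:6].C1CO[CH:2]=[CH:1]C1>>CC[C:5]1=[N:4][CH2:6][C@H:1]2CCCO[C@@H:2]12`

`[CH:5]#[N+:4][CH2-:6].C1CO[CH:2]=[CH:1]C1>>C1CO[C@@H:2]2[CH:5]=[N:4][CH2:6][C@@H:1]2C1`

The two reactions drawn here belong to one class: read from left to right, each is a 1,3-dipolar cycloaddition of a nitrile ylide to an alkene.

One group is changed between the two structures: C5 carries an ethyl group in the ethyl member and a plain hydrogen atom in the hydrogen member. Everything else in the two drawings is the same, apart from the handedness of the products, which is arbitrary: each reaction gives both mirror images of its product. The nitrile ylide is a chain of three atoms, C5, N4 and C6. C5 has a triple bond to N4, which bears a positive charge, and C6 is a methylene end with a negative charge. The alkene is a six-membered ring with one oxygen in it. Its double bond joins C1 and C2, and C2 is also bonded to the ring oxygen.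

In both members, two bonds form: C5-C2 and C6-C1. C2-C1 drops to a single bond, the triple bond of the ylide becomes a double bond, and no atom parts from a neighbour. The changed group sits directly on C5, an atom that gains a bond, and it stays there in the product. Each product has two rings. The new ring has five atoms and one carbon-nitrogen double bond. It shares C2-C1 with the oxygen ring. Neither product carries a formal charge.

Two barriers that lie 1.0 kcal/mol or less apart count as too close to call; each structure is the one optimised in the gas phase, with the solvent model added by a single-point calculation; the barriers are given in electronic energy, all of them at B3LYP-D3(BJ)/def2-SVP; either member's barrier starts from the separated molecules.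

In the gas phase, the ethyl member has a barrier of 8.5 kcal/mol and the hydrogen member one of 10.6 kcal/mol, a gap of 2.1 kcal/mol with the ethyl member as the lower.

The barriers in a conductor-like polarizable continuum model of toluene are 9.8 kcal/mol for the ethyl member and 11.8 kcal/mol for the hydrogen member; the gap is 2.0 kcal/mol, and the lower barrier is the ethyl member's.

The barriers move by +1.3 kcal/mol for the ethyl member and by +1.2 kcal/mol for the hydrogen member between the gas phase and the conductor-like model of toluene; the gap, the hydrogen member's barrier less the ethyl member's, goes from +2.1 kcal/mol to +2.0 kcal/mol: a move of 0.1 kcal/mol.

Across 128 counted pairs of 130 reactions in this class, a single barrier moves by a median of 1.1 kcal/mol, the gap of a pair by a median of 0.3 kcal/mol, signs left aside; eight of ten gaps stay within 0.5 kcal/mol; of the 94 pairs whose gap is called in the gas phase, the order in the conductor-like model of toluene is the same in 92, the reverse in none and too close to call in 2; the class's count takes in this pair too.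

For a further pair of this class, the gap in the conductor-like model of toluene is usually found within 0.5 kcal/mol of the gap in the gas phase; against a gap's 0.3 kcal/mol, a barrier's own median move is 1.1 kcal/mol: twice as much or more; the 0.5 kcal/mol comes from the spread of the gaps' moves and says nothing of the error of the continuum model.

Worked on this pair: a move of 0.1 kcal/mol, within the allowance of 0.5 kcal/mol; and the order stands: the lower barrier is the ethyl member's in the gas phase and in the conductor-like model of toluene.

How often such an estimate holds was counted on some computed cases of the class; for further cases it may hold less often.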